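`[H]/[N:4]=[CH:3]/C.C[C:8](C)=[CH:7]N`

Notes on bonds C8-C3, C7-N4, C8-C7 and C3-N4, all read off this drawing: `[H]/[N:4]=[CH:3]/C.C[C:8](C)=[CH:7]N>>C[C:8]1(C)[C@@H:7](N)[NH:4][C@@H:3]1C`. A carbon-carbon bond forms, a carbon-nitrogen bond forms, a carbon-carbon double bond becomes a single bond and a carbon-nitrogen double bond becomes a single bond: this pattern the step shares with the other members of its class, steps that start from two molecules, all from a public data set, all recomputed at one level. Membership goes by the changing bonds and by which of them share an atom, not by what else the molecules bear; the largest member has 10 non-hydrogen atoms.

One partner is the imine `[H]/[N:4]=[CH:3]/C`. N4 carries one hydrogen and is doubly bonded to C3, and C3 carries a methyl group and one hydrogen. The methyl group and the hydrogen on N4 are drawn trans across the double bond. The other partner is the enamine `C[C:8](C)=[CH:7]N`. C8 carries two methyl groups and is doubly bonded to C7, and C7 carries an amino group and one hydrogen.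

C8 of the enamine joins C3 of the imine, so C8-C3 forms. C7 joins N4, so C7-N4 forms. C8-C7 drops to a single bond, and C3-N4 drops to a single bond.

The product `C[C:8]1(C)[C@@H:7](N)[NH:4][C@@H:3]1C` is an azetidine, and what is new in it is the ring of N4, C3, C8 and C7. C8 is now a quaternary carbon with its two methyl groups. C7 bears two nitrogens, the amino group and ring atom N4, plus one hydrogen. C3 bears the methyl group and one hydrogen, N4 is a ring amine nitrogen with its one hydrogen, and C3 and C7 are both drawn as defined stereocentres.

The two barriers are taken from the separated molecules; one level serves throughout, B3LYP-D3(BJ)/def2-SVP, for geometries and harmonic frequencies too; free energies are for ideal gases at 1 atm each, 298.15 K; in this class two molecules meet at the saddle point. Three terms lead from the electronic barrier to the free energy of activation: zero-point energy, thermal enthalpy, and minus the temperature times the entropy, each as a change. +14.1 kcal/mol: that is the correction of this step, whose barrier is 50.2 kcal/mol in electronic energy and 64.3 kcal/mol in free energy. By itself the entropy term is +14.2 kcal/mol: two molecules that moved freely are one unit at the saddle point, and that motion is now vibration. 82 steps counted for the class: a median correction of +13.4 kcal/mol, four in five between +12.1 kcal/mol and +14.4 kcal/mol; this step's correction lies inside that range. To estimate a further step of this class, add 13.4 kcal/mol to its electronic barrier and expect to be within 1.3 kcal/mol, as for at least four in five counted steps. Checked on this step itself: 63.6 kcal/mol from the rule, 64.3 kcal/mol from the calculation, a distance of 0.7 kcal/mol, inside the margin.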